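`COC(=O)C[C:9]1=[C:5](C)[CH2:2][S@:8](=O)[O:1][CH2:4]1`

You have two bonds to break here, C2-S8 and C4-O1, in this reaction: `COC(=O)C[C:9]1=[C:5](C)[CH2:2][S@:8](=O)[O:1][CH2:4]1>>COC(=O)C[C:9]([C:5](C)=[CH2:2])=[CH2:4].O=[S:8]=[O:1]`. And what gets made? C2-C5 rises to a double bond, C4-C9 rises to a double bond and O1-S8 rises to a double bond, while C5-C9 drops to a single bond. Now look at the reactant. C9, C5, C2, S8, O1 and C4 make up its six-membered ring, C9 carries the side chain with the ester group, and C5 carries a methyl group. As drawn, from left to right, this step is a retro-hetero-Diels-Alder loss of sulfur dioxide from a sultine to a diene.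

Where do the structures come from? The saddle point and the minima on both sides were optimised at B3LYP-D3(BJ)/def2-SVP, and every other level you meet today is a single point on those geometries. At the saddle point the reacting atoms form a ring of six atoms, and the shape is endo. So you have two open questions. How high is the barrier at the geometry's own level? And how far does that number differ at the other levels? What follows is electronic energy at B3LYP-D3(BJ)/def2-SVP in the gas phase, with each barrier counted from the reactant at its lowest located minimum, wherever nothing else is named.

Take the shifts in turn. Begin with a change of basis set alone: from B3LYP-D3(BJ)/def2-SVP to B3LYP-D3(BJ)/6-31G(d)//B3LYP-D3(BJ)/def2-SVP the barrier, counted from the reactant at its lowest located minimum, moves by 0.3 kcal/mol: the two values count as about the same; both barriers are in electronic energy in the gas phase. Next comes the level without the dispersion term, on the basis set of the geometry: from B3LYP-D3(BJ)/def2-SVP to B3LYP/def2-SVP//B3LYP-D3(BJ)/def2-SVP the barrier, counted from the reactant at its lowest located minimum, rises by 3.7 kcal/mol; both barriers are in electronic energy in the gas phase. Its partner on the other basis set is next: from B3LYP-D3(BJ)/def2-SVP to B3LYP/6-31G(d)//B3LYP-D3(BJ)/def2-SVP the barrier, counted from the reactant at its lowest located minimum, rises by 3.4 kcal/mol (this shift includes the effect of dropping the dispersion correction); both barriers are in electronic energy in the gas phase. Then you change to another functional on the basis set of the geometry: from B3LYP-D3(BJ)/def2-SVP to PBE0-D3(BJ)/def2-SVP//B3LYP-D3(BJ)/def2-SVP the barrier, counted from the reactant at its lowest located minimum, rises by 6.3 kcal/mol; both barriers are in electronic energy in the gas phase. The final level has its own functional and its own basis set: from B3LYP-D3(BJ)/def2-SVP to ωB97M-V/def2-TZVP//B3LYP-D3(BJ)/def2-SVP the barrier, counted from the reactant at its lowest located minimum, rises by 5.6 kcal/mol; both barriers are in electronic energy in the gas phase.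

Now for the barriers themselves, in the same order. The geometry's own level gives a 16.9 kcal/mol barrier at B3LYP-D3(BJ)/def2-SVP in the gas phase, in electronic energy, above the reactant at its lowest located minimum. The change of basis set gives a 16.6 kcal/mol barrier at B3LYP-D3(BJ)/6-31G(d)//B3LYP-D3(BJ)/def2-SVP in the gas phase, in electronic energy, above the reactant at its lowest located minimum. Next in line you find a 20.6 kcal/mol barrier at B3LYP/def2-SVP//B3LYP-D3(BJ)/def2-SVP in the gas phase, in electronic energy, above the reactant at its lowest located minimum. After that stands a 20.3 kcal/mol barrier at B3LYP/6-31G(d)//B3LYP-D3(BJ)/def2-SVP in the gas phase, in electronic energy, above the reactant at its lowest located minimum. The other functional gives a 23.2 kcal/mol barrier at PBE0-D3(BJ)/def2-SVP//B3LYP-D3(BJ)/def2-SVP in the gas phase, in electronic energy, above the reactant at its lowest located minimum. The final level gives a 22.5 kcal/mol barrier at ωB97M-V/def2-TZVP//B3LYP-D3(BJ)/def2-SVP in the gas phase, in electronic energy, above the reactant at its lowest located minimum.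

What about the two ends of the reaction, the sultine on one side and the diene and sulfur dioxide on the other? Keep the same order. The geometry's own level gives a reaction energy of 16.9 kcal/mol at B3LYP-D3(BJ)/def2-SVP in the gas phase, in electronic energy, between the separate, relaxed molecules of the two sides. With the change of basis set you have a reaction energy of 15.4 kcal/mol at B3LYP-D3(BJ)/6-31G(d)//B3LYP-D3(BJ)/def2-SVP in the gas phase, in electronic energy, between the separate, relaxed molecules of the two sides. Next in line you find a reaction energy of 10.6 kcal/mol at B3LYP/def2-SVP//B3LYP-D3(BJ)/def2-SVP in the gas phase, in electronic energy, between the separate, relaxed molecules of the two sides. After that stands a reaction energy of 9.2 kcal/mol at B3LYP/6-31G(d)//B3LYP-D3(BJ)/def2-SVP in the gas phase, in electronic energy, between the separate, relaxed molecules of the two sides. The other functional gives a reaction energy of 24.6 kcal/mol at PBE0-D3(BJ)/def2-SVP//B3LYP-D3(BJ)/def2-SVP in the gas phase, in electronic energy, between the separate, relaxed molecules of the two sides. The final level gives a reaction energy of 10.0 kcal/mol at ωB97M-V/def2-TZVP//B3LYP-D3(BJ)/def2-SVP in the gas phase, in electronic energy, between the separate, relaxed molecules of the two sides.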